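Question: in `C1[C@@H]2N1[CH2:4][C@@H:5]2[OH:2]>>C1[C@@H]([CH:5]=[O:2])N1[CH3:4]`, which bonds change, what does the saddle point look like, and how high is the barrier?

Read the drawn structures first. The reactant `[OH:2][C@H:5]1[CH2:4]N2C[C@@H]12` is a four-membered ring fused to a three-membered ring, and the two rings share the nitrogen and one carbon. C5 is a ring carbon that carries the hydroxyl group O2-H2. C4 is the ring methylene group next to it, bonded to C5 on one side and to the nitrogen on the other. In the product `[CH3:4]N1C[C@H]1[CH:5]=[O:2]` the three-membered ring remains, C5 is an aldehyde carbon and C4 is a methyl group on the nitrogen. Three bonds change as drawn: O2-H2 breaks, C5-C4 breaks and C4-H2 forms. O2, C5, C4 and H2 make up a ring of four reacting atoms at the transition state.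

The forecaster reasoned that a hydrogen shift through so tight a ring should be costly. It reasoned that opening the fused bicycle, and the aldehyde as a sink, should bring the barrier down somewhat. The forecaster pictured the nitrogen lone pair supporting positive character at C4, so that C5-C4 would be stretched a long distance at the transition state. It expected H2 to lie roughly between O2 and C4. By change in bond order, C5-C4 was expected to be further along than C4-H2.

The data set of Grambow, Pattanaik and Green reports no path followed down from this saddle point; it checked that the motion of the imaginary mode fits the bonds that change. The saddle point and the energies at ωB97X-D3/def2-TZVP are the set's: electronic energies in the gas phase, each side as the set optimised it. Ours, at B3LYP-D3(BJ)/def2-SVP on the set's geometries, are the bond orders (Wiberg, IAO basis), the IAO charges and any energy named at that level.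

How long are the three bonds at the saddle point? The calculation gives lengths of 1.48 Å for C4-H2 and 1.33 Å for O2-H2 and 1.88 Å for C5-C4 at the transition state. For reference, the calculation gives C5-C4 measuring 1.55 Å in the reactant and O2-H2 measuring 0.96 Å. On the breaking ring bond: the blind forecast of 2.05 Å for C5-C4 at the transition state is 0.17 Å longer than the calculated value. On the forming bond to hydrogen: the forecast of 1.42 Å for C4-H2 is 0.06 Å shorter than the calculated value and counts as a hit.

How far has each bond come? By bond order, C5-C4 stands at 51% of its change in bond order, and C4-H2 stands at 23% of its change in bond order. On these two bonds: the blind forecast that C5-C4 would be further along than C4-H2 at the transition state holds: at the transition state, C5-C4 is further along than C4-H2. For the hydroxyl bond, O2-H2 stands at 74% of its change in bond order at the transition state. Over all three, the three forming and breaking bonds have made 49% of their change in bond order on average, and this is a central transition state.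

Where does the charge sit in the four-atom ring? The calculation gives -0.29 e on C4 at the transition state and 0.38 e on H2. By this measure, the forecaster's picture of positive character at C4 does not hold.

How high is the climb? The calculation gives a 79.0 kcal/mol barrier above the reactant. On the barrier: the blind forecast of 45.0 kcal/mol for the barrier lies 34.0 kcal/mol under the calculated value. Comparing the two sides, the calculation gives a reaction energy that comes to -12.2 kcal/mol. The back reaction faces a reverse barrier of 91.2 kcal/mol above the product.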